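Let us take this case together. What could the forecaster see? It saw the structures and the bonds that change, and it saw no number from the calculation. You have the same view: `CCCCc1n[c:3]([Cl:9])c(C(=O)O)n1Cc1ccc(-c2ccccc2-n2cnnn2)cc1.C1CC[NH:6]C1>>CCCCc1n[c:3]([NH+:6]2CCCC2)c(C(=O)O)n1Cc1ccc(-c2ccccc2-n2cnnn2)cc1.[Cl-:9]`.

As drawn, the step is an attack of a neutral amine on a heteroaryl carbon that bears chlorine.

Read the left side with me. C3 bears Cl9 and belongs to a five-membered ring, between a ring nitrogen and the ring carbon that carries the carboxylic acid group. The pyrrolidine brings N6 with its H6. On the right, C3 is bonded to N6, N6 keeps H6 and bears a positive charge, and Cl9 stands apart as chloride. Two bonds change as drawn: C3-N6 forms and C3-Cl9 breaks.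

What did the forecaster make of this? The forecaster reasoned that neutral partners with no base present would have to create separated charge, so the step should be costly. It thought that the five-membered ring would be a reluctant acceptor of a nucleophile. The forecaster judged that the ring nitrogen and the neighbouring acid group would give some help. It thought that a charged addition intermediate would collapse readily. The forecaster pictured a single displacement with one saddle point. There the nitrogen should be largely bonded and the chlorine should be pulled well away from carbon. The forecaster guessed a barrier and a length for each of the two changing bonds.

Now for the calculation.

The source of geometries and energies is the neural network potential OrbMol v2.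

For the energies, barriers are measured from the complex of the two partners and given as gas-phase free energy (298 K, 1 atm, low modes after Grimme), save where noted.

How high is the barrier? Here the calculation finds a 22.8 kcal/mol barrier. The blind forecast of 38.0 kcal/mol for the barrier came out 15.2 kcal/mol too high. Only one starting conformer was followed.

The same step carries a -14.4 kcal/mol reaction energy between the minima at the two ends of the path, where the products lie together as an ion pair.

What does the bonding look like at the top of the barrier? Charges and Wiberg bond orders are those of GFN2-xTB. Here you meet a C3-N6 bond order of 0.49 at the transition state and a C3-Cl9 bond order of 0.87. For the hydrogen on the amine nitrogen there is an N6-H6 bond order of 0.93.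

And the distances? Turn to the new bond. The calculation has a C3-N6 distance of 1.44 Å at the product end of the path and a C3-N6 distance of 1.80 Å at the transition state. The forecast of 1.70 Å for C3-N6 came out 0.10 Å too short.

What about the carbon-chlorine bond? The optimised structures give a C3-Cl9 distance of 1.71 Å at the reactant end of the path and a C3-Cl9 distance of 1.83 Å at the transition state. The forecast of 2.30 Å for C3-Cl9 came out 0.47 Å too long. The potential learned to reproduce ωB97M-V/def2-TZVPD energies and forces. To match DFT on steps of this kind, the energy of the saddle point was lowered by three tenths of a kcal/mol.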